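How high is the barrier to turning the pyrazole ring against the pyridine ring in this molecule? Start from the drawing. `c1(cc(c(cc1)[O:8][c:3]1[c:10]([cH:9]c(C(F)(F)F)nc1)-[c:7]1[cH:1]cn[n:6]1[CH3:4])C#N)S(=O)(=O)Nc1ncc(Cl)s1` The moving part is the bond C7-C10, which joins the six-membered pyridine ring to the five-membered pyrazole ring. The step is a rotation about the bond linking two aromatic rings, by way of the flat form. Around C7-C10, C3 bears an ether oxygen, C9 bears a hydrogen, N6 bears a methyl group and C1 bears a hydrogen. Going through the plane brings N6 past C9 and C1 past C3. The source of both geometries and energies is the neural network potential OrbMol v2.

The forecaster looked at the electron-poor pyridine and the methylated pyrazole and judged that half of the flanking positions carried something larger than a small contact. In the flat form, the forecaster took the meeting of the methyl group on N6 with H9 as the dominant cost, made a little worse by the neighbouring trifluoromethyl group pressing on H9. The contact of H1 with O8 seemed much milder, perhaps partly offset by a weak attraction between the polarised hydrogen and the oxygen lone pairs. The five-membered ring splayed its substituents outward, which the forecaster thought eased both contacts compared with a biaryl of two six-membered rings, and conjugation across the bond was taken to recover a little energy at planarity. The ether arm could swing away and the bond angles could bend, so the full rigid strain was not expected. The forecaster therefore settled on a moderate barrier, above that of an unhindered aryl pyrazole and far below that of a biaryl locked at every flanking position. At the start the rings were pictured as strongly twisted, with methyl and oxygen outweighing the weak conjugation, yet short of perpendicular, as some overlap remained and the H1 to O8 contact was favourable.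

The potential imitates ωB97M-V in def2-TZVPD. Take the geometry first. The angle between the two ring planes is about 45° in the first minimum, 2° in the transition state and about 50° in the second minimum. The guess of 60° for the twist at the start was about 15° too wide. At the saddle point, where N6 meets C9, H4···H9 is down to 2.06 Å, and where C1 passes C3, H1···O8 closes to 2.23 Å at the saddle point. The angle N6-C7-C10 is 123° in the first minimum, 125° at the saddle and 123° in the second minimum. C7-C10 stays at 1.47 Å throughout. The measure is gas-phase electronic energy, from the first minimum. The path climbs over a 4.9 kcal/mol barrier. The barrier comes from a single initial conformer. The forecast of 7.5 kcal/mol for the barrier turned out 2.6 kcal/mol too high. Counted from the start, the final form is 1.5 kcal/mol higher, which leaves a return barrier of 3.4 kcal/mol. The passage with N6 facing C3 was not computed.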